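Two bonds have to be made in `Cl[C:6]1=[CH:8]CC[CH:7]=[CH:3]1.C[C:9]#[C:5]C#N>>C[C:9]1=[C:5](C#N)[C@H:7]2CC[C@@H:8]1[C:6](Cl)=[CH:3]2`: C8-C9 and C7-C5. Nothing has to be broken outright. Other bonds change their order: C6-C3 rises to a double bond, C8-C6 and C3-C7 each drop to a single bond, and C9-C5 drops from a triple to a double bond.

The step drawn here, read from left to right, is a Diels-Alder reaction with an alkyne as the dienophile.

What does each partner bring to the new bonds? In the diene `Cl[C:6]1=[CH:8]CC[CH:7]=[CH:3]1`, C8 and C7 are the two ends, linked to each other through a two-carbon bridge, and chlorine stands on C6. In `C[C:9]#[C:5]C#N`, C9 bears the methyl group and C5 bears the cyano group. The carbon with the methyl group meets C8, and the carbon with the cyano group meets C7. In `C[C:9]1=[C:5](C#N)[C@@H:7]2[CH:3]=[C:6](Cl)[C@H:8]1CC2`, C9 and C5 span C7 and C8, and the chlorine remains on C6.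

At which level were the structures found? The saddle point and the minima on both sides were optimised at B3LYP-D3(BJ)/def2-SVP, and at that saddle point the reacting atoms C8, C6, C3, C7, C5 and C9 form a ring of six atoms. The other two levels, B3LYP/6-31G(d) and ωB97X-D/6-311+G(d,p), are single points on those geometries. How high is the barrier at each level, and how far does the number differ from one level to another?

Here the level is B3LYP-D3(BJ)/def2-SVP in the gas phase, energies are told in electronic energy and a barrier is measured from the separated molecules, save where something else is named. The shifts settle the second question. For the first of the single-point levels, from B3LYP-D3(BJ)/def2-SVP to B3LYP/6-31G(d)//B3LYP-D3(BJ)/def2-SVP the barrier, counted from the separated molecules, rises by 9.6 kcal/mol; both barriers are in electronic energy in the gas phase. The other single-point level comes next: from B3LYP-D3(BJ)/def2-SVP to ωB97X-D/6-311+G(d,p)//B3LYP-D3(BJ)/def2-SVP the barrier, counted from the separated molecules, rises by 6.4 kcal/mol; both barriers are in electronic energy in the gas phase.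

With the shifts told, the barriers themselves answer the first question. One set of structures, the saddle point and the minima on both sides as optimised at B3LYP-D3(BJ)/def2-SVP, gives a barrier in electronic energy above the separated molecules in the gas phase of 15.5 kcal/mol at B3LYP-D3(BJ)/def2-SVP, 25.1 kcal/mol at B3LYP/6-31G(d) and 21.9 kcal/mol at ωB97X-D/6-311+G(d,p).

One question remains, on the whole step from `ClC1=CCCC=C1` and `CC#CC#N` to `CC1=C(C#N)[C@@H]2C=C(Cl)[C@H]1CC2`: what energy separates the two sides? The calculation has a reaction energy that comes to -51.3 kcal/mol between the separate, relaxed molecules of the two sides, in electronic energy at B3LYP-D3(BJ)/def2-SVP in the gas phase. Next comes a reaction energy that comes to -42.0 kcal/mol between the separate, relaxed molecules of the two sides, in electronic energy at B3LYP/6-31G(d)//B3LYP-D3(BJ)/def2-SVP in the gas phase. The last of the three is a reaction energy that comes to -53.1 kcal/mol between the separate, relaxed molecules of the two sides, in electronic energy at ωB97X-D/6-311+G(d,p)//B3LYP-D3(BJ)/def2-SVP in the gas phase.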